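On seeing `C=[C:2](C[C:4](C)=[C:8](N)N)[O:7]C` beside `C=[C:2]1C[C@@:4]1(C)[C:8](N)(N)[O:7]C`, the forecaster thought of a ring closure joined to a migration of the methoxy group. The forecaster pictured C4 as a nucleophilic carbon, fed by the two amino groups on C8, that would attack the enol ether carbon C2. In the forecaster's view the methoxy oxygen O7 would leave C2 under that attack and rebind at C8. The forecaster reasoned that C8 would turn electron poor once C4 had given up its electrons.

The forecaster expected a costly step. It reasoned that a three-membered ring has to be built and that the oxygen would have to cross a tight arrangement of atoms. The forecaster argued that nothing in the medium would stabilise the separation of charge that should develop as the methoxy group begins to leave. The amino groups were thought to help at C8, and the enol ether oxygen was thought to help C2 only weakly. The forecaster judged that the product should lie above the reactant in energy, and it reasoned that this would push the transition state toward the product side. At that point the forecaster expected both new bonds to be some way along.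

As drawn, the changes are these. C2-C4 forms and closes a three-membered ring with the methylene carbon that links the two atoms. C8-O7 forms. C2-O7 breaks. C8-C4 is drawn double in the reactant and single in the product. The reacting atoms C2, C4, C8 and O7 form a ring of four at the transition state.

The geometry of the saddle point comes before any energy. The ring-closing bond appears in the optimised structure as C2-C4 measuring 1.54 Å at the transition state, beside C2-C4 measuring 1.47 Å at the product end of the path. The blind forecast of 2.05 Å for C2-C4 at the transition state came out 0.51 Å too long. For the bond that receives the methoxy group the calculation finds C8-O7 measuring 2.27 Å, to be set against C8-O7 measuring 1.46 Å at the product end of the path. On this contact, the blind forecast of 1.95 Å for C8-O7 at the transition state came out 0.32 Å too short. The departing bond goes from C2-O7 measuring 1.37 Å at the reactant end of the path to C2-O7 measuring 1.77 Å at the transition state.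

How high does the saddle point lie? A convention has to be fixed for that: what follows is electronic energy at ωB97M-V/def2-TZVP on geometries from B3LYP-D3(BJ)/def2-SVP in the gas phase wherever nothing else is named, with each barrier counted from the minimum at the reactant end of the path. The climb comes out as a 67.0 kcal/mol barrier in electronic energy above the minimum at the reactant end of the path at ωB97M-V/def2-TZVP//B3LYP-D3(BJ)/def2-SVP in the gas phase. The blind forecast of 46.0 kcal/mol for the barrier in electronic energy above the minimum at the reactant end of the path at ωB97M-V/def2-TZVP//B3LYP-D3(BJ)/def2-SVP in the gas phase came out 21.0 kcal/mol too low. The same calculation yields an 18.9 kcal/mol reaction energy in electronic energy between the minima at the two ends of the path at ωB97M-V/def2-TZVP//B3LYP-D3(BJ)/def2-SVP in the gas phase.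

There remains the question of how far each bond has come at the saddle point. One definition is needed here: the bond orders are of Wiberg's kind, in the IAO basis and the charges are IAO charges, at B3LYP-D3(BJ)/def2-SVP. For the ring closure, C2-C4 stands at 86% of its change in bond order at the transition state, and for the departing methoxy group C2-O7 stands at 54% of its change in bond order. For the bond to C8, C8-O7 stands at 15% of its change in bond order. Over the set, the three forming and breaking bonds have made 52% of their change in bond order on average. As to where the saddle point sits on the path, the blind forecast that the transition state would be late does not hold: the saddle point is central.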